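Stay with me at the reactant end of the path, where every bond is still as drawn, and take in the whole reaction at once: `C/[N+:7]([CH2-:4])=[CH:8]/C#N.CO[C:3](C)=[CH2:6]>>CO[C@@:3]1(C)[C@@H:8](C#N)[N:7](C)[CH2:4][CH2:6]1`. The step drawn here, read from left to right, is a 1,3-dipolar cycloaddition of an azomethine ylide to an alkene.

What do you have on the left? Two molecules. The ylide, `[CH2-:4]/[N+:7](C)=[CH:8]\C#N`, has a core of three atoms: C4, N7 and C8. C4 is a methylene end with a formal negative charge, and it is bonded to N7, which carries the formal positive charge. N7 also bears a methyl group, and a double bond joins it to C8. What sits on C8? One hydrogen and a cyano group. Compare that with the other end of the ylide: C4 bears two hydrogens and no other group. The alkene, `[CH2:6]=[C:3](C)OC`, has its double bond between C3 and C6. C6 is a methylene end with two hydrogens. C3 bears a methyl group and a methoxy group, and it has no hydrogen of its own.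

Now, which atoms meet? Read the answer off the right-hand side, `CO[C@:3]1(C)[CH2:6][CH2:4][N:7](C)[C@@H:8]1C#N`. The carbon with the cyano group is now bonded to the carbon with the methyl and methoxy groups, and the two methylene ends are bonded to each other. Two bonds form, then: C8-C3 and C4-C6. In the same step, C3-C6 drops to a single bond, and so does N7-C8. And C4-N7? You see it drawn as a single bond on both sides of the arrow.

Walk round the product and count the ring: C3, C8, N7, C4 and C6, five atoms in all. What do those atoms bear now? C3 keeps its methyl and methoxy groups and has gained C8 as a neighbour. C8 keeps its hydrogen and its cyano group and stands next to N7. N7 keeps its methyl group, and the product is drawn with no formal charge. C3 and C8 are both drawn with a defined configuration. The transition state of this step has the endo shape. Endo and exo go by the alkene's methyl group here, and not by its ether group.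

You know the two ends of the path, then. Where between them does the saddle point stand?

How far a bond has come means the share that it has made of its change in Wiberg bond order between the path's two ends; energies are electronic, at B3LYP-D3(BJ)/def2-SVP, in the gas phase, counted from the complex of the two partners. 10.4 kcal/mol is the barrier, -39.3 kcal/mol the reaction energy. The saddle point has C8-C3 at 2.82 Å (bond order 0.16) and C4-C6 at 2.20 Å (bond order 0.36). The 258 steps of its class, computed alike, have a median of 27% for how far the two forming bonds have come at the saddle point, and eight of ten lie between 20% and 30%; here it is 27% on the mean: this step lies inside that span. Cut in two at their median reaction energy, -43.0 kcal/mol, these steps part so: the more downhill half has its saddle points at a median of 26%, the other half at 27%: in this class the two halves do not part clearly; this step is of the less downhill half. Three classes computed alike, in the order of their median reaction energies, each with that median and with the median of how far the bonds have come at its saddle points: this step's own class, 258 steps: -43.0 kcal/mol, 27%; 36 steps of the kind a transfer of two hydrogens from an amine borane to an imine: -19.1 kcal/mol, 38%; 508 steps of the kind a [1,5]-sigmatropic hydrogen shift: -3.4 kcal/mol, 49%. With the geometries unchanged, a better level, ωB97M-V/def2-TZVP, gives this step a reaction energy of -48.5 kcal/mol. At ωB97M-V/def2-TZVP the median reaction energy for this step's class would be about -52 kcal/mol in place of -43.0 kcal/mol.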